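Look at what sits on the reacting atoms in `C[C:1]#[N+:5][N-:7]c1ccccc1.OC[C:3]#[CH:4]>>C[c:1]1[n:5][n:7](-c2ccccc2)[cH:4][c:3]1CO`. C1 carries a methyl group and is triple-bonded to N5, which bears the formal positive charge. N7 bears the formal negative charge and carries a phenyl ring. On the alkyne, C3 carries the hydroxymethyl group and C4 carries only its hydrogen. Two bonds must form, C1-C3 and N7-C4. The product has a five-membered ring with two adjacent nitrogens. The step drawn here, read from left to right, is a 1,3-dipolar cycloaddition of a nitrile imine to an alkyne.

The forecaster reasoned that a nitrile imine is a reactive dipole and that the hydroxymethyl group should perturb the alkyne only weakly. Joining C1 to C3 would set the methyl and hydroxymethyl groups side by side, and that should push the barrier up. The phenyl group on N7 was expected to spread the dipole out and raise the barrier somewhat, and bending the linear dipole should cost energy as well. The forecaster reasoned that two pi bonds would become two sigma bonds in a new pyrazole ring, and that the step should be strongly downhill.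

Now to the calculation. The setting, unless another is named: electronic energy, ωB97M-V/def2-TZVP//B3LYP-D3(BJ)/def2-SVP, the gas phase, with a barrier measured from the separated molecules. The climb to the saddle point comes out as a barrier of 6.5 kcal/mol above the separated molecules, in electronic energy at ωB97M-V/def2-TZVP//B3LYP-D3(BJ)/def2-SVP in the gas phase. The blind forecast of 14.0 kcal/mol for the barrier in electronic energy above the separated molecules at ωB97M-V/def2-TZVP//B3LYP-D3(BJ)/def2-SVP in the gas phase lies 7.5 kcal/mol over the calculated value.

A synthetic chemist rarely works with bare electronic energy, so the other kinds of energy are worth going through. Zero-point energy comes in next, with a barrier of 7.2 kcal/mol above the separated molecules, in electronic energy with zero-point energy at ωB97M-V/def2-TZVP//B3LYP-D3(BJ)/def2-SVP in the gas phase. The enthalpy of activation is the heat that must go in, at constant pressure, to carry the starting molecules up to the saddle point. For that quantity the calculation has a barrier of 6.9 kcal/mol above the separated molecules, in enthalpy at ωB97M-V/def2-TZVP//B3LYP-D3(BJ)/def2-SVP in the gas phase. Free energy follows, and its harmonic form gives a barrier of 19.7 kcal/mol above the separated molecules, in free energy (harmonic, 1 atm) at ωB97M-V/def2-TZVP//B3LYP-D3(BJ)/def2-SVP in the gas phase. Handling the low modes separately gives a barrier of 20.2 kcal/mol above the separated molecules, in free energy (low modes after Grimme, 1 atm) at ωB97M-V/def2-TZVP//B3LYP-D3(BJ)/def2-SVP in the gas phase. The standard state is the remaining choice, and the harmonic figure becomes a barrier of 17.8 kcal/mol above the separated molecules, in free energy (harmonic, 1 M) at ωB97M-V/def2-TZVP//B3LYP-D3(BJ)/def2-SVP in the gas phase. The low-mode figure becomes a barrier of 18.3 kcal/mol above the separated molecules, in free energy (low modes after Grimme, 1 M) at ωB97M-V/def2-TZVP//B3LYP-D3(BJ)/def2-SVP in the gas phase.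

Next come the same structures under other methods. On the geometries optimised at B3LYP-D3(BJ)/def2-SVP, the saddle point's and those of the minima on both sides, the barrier in electronic energy above the separated molecules in the gas phase comes to 3.3 kcal/mol at B3LYP-D3(BJ)/def2-SVP, 8.4 kcal/mol at M06-2X/def2-TZVP, 3.2 kcal/mol at PBE0-D3(BJ)/def2-SVP, 6.8 kcal/mol at ωB97X-D/6-311+G(d,p) and 6.5 kcal/mol at ωB97M-V/def2-TZVP. The gaps can be taken one at a time. Set against B3LYP-D3(BJ)/def2-SVP, M06-2X/def2-TZVP//B3LYP-D3(BJ)/def2-SVP raises the barrier, counted from the separated molecules, by 5.1 kcal/mol; both barriers are in electronic energy in the gas phase. Set against B3LYP-D3(BJ)/def2-SVP, PBE0-D3(BJ)/def2-SVP//B3LYP-D3(BJ)/def2-SVP moves the barrier, counted from the separated molecules, by 0.1 kcal/mol: the two values count as about the same; both barriers are in electronic energy in the gas phase. Set against B3LYP-D3(BJ)/def2-SVP, ωB97X-D/6-311+G(d,p)//B3LYP-D3(BJ)/def2-SVP raises the barrier, counted from the separated molecules, by 3.5 kcal/mol; both barriers are in electronic energy in the gas phase.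

The step ends in the ring product. The calculation finds a -110.3 kcal/mol reaction energy between the separate, relaxed molecules of the two sides, in electronic energy at ωB97M-V/def2-TZVP//B3LYP-D3(BJ)/def2-SVP in the gas phase. The blind forecast of -72.0 kcal/mol for the reaction energy in electronic energy between the separate, relaxed molecules of the two sides at ωB97M-V/def2-TZVP//B3LYP-D3(BJ)/def2-SVP in the gas phase lies 38.3 kcal/mol over the calculated value. The path has a -106.4 kcal/mol reaction energy between the minima at the two ends of the path, in electronic energy at ωB97M-V/def2-TZVP//B3LYP-D3(BJ)/def2-SVP in the gas phase. It also has a -103.5 kcal/mol reaction energy between the minima at the two ends of the path, in electronic energy at B3LYP-D3(BJ)/def2-SVP in the gas phase.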